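Take the step as drawn, and start with the groups around its reacting atoms: `COC(=O)[C:9]1=[CH:8][C@@H:3]2[C@@H](c3ncco3)C[C@H:5]1[O:2][C:4]2=O>>COC(=O)[C:9]1=[CH:5]C[C@H](c2ncco2)[CH:3]=[CH:8]1.O=[C:4]=[O:2]`. As drawn, from left to right, this step is a retro-Diels-Alder loss of carbon dioxide from the bicyclic adduct of a 2-pyrone and an alkene.

What is the molecule on the left? It is a six-membered carbon ring spanned by a lactone bridge, and the bridgeheads of that bicycle are C3 and C5. At C3 you find the bridge's carbonyl carbon, C4, which carries an unlabelled carbonyl oxygen as well as the ring oxygen O2. At C5 you find that same O2. The ring carbon next to C3 on the saturated side bears an oxazole ring, attached through the oxazole carbon that stands between its nitrogen and its oxygen. The remaining bridge is the C8-C9 double bond, with C8 bonded to C3 and C9 bonded to C5. C9 bears a methyl ester group, whose carbonyl carbon is directly attached to it.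

And on the right? You have two molecules. One is carbon dioxide, built from C4, O2 and the carbonyl oxygen. The other is a cyclohexadiene carrying the methyl ester group on C9 and the oxazole ring on the saturated carbon next to C3.

Which bonds are gone? Two break: C3-C4 and C5-O2. Does a bond appear between atoms that were apart on the left? None does. What is new lies between atoms already joined: C3-C8 rises to a double bond, C9-C5 rises to a double bond, O2-C4 rises to a double bond, and C8-C9 drops to a single bond.

Energies, geometries and harmonic frequencies alike come from B3LYP-D3(BJ)/def2-SVP, gas phase; in this class one molecule becomes two; both reaction energies are taken between the separate, relaxed molecules of the two sides, the reactant side's energy being taken off the product side's; 298.15 K, every species an ideal gas at 1 atm. The correction of this step is -15.5 kcal/mol: its reaction energy is -2.1 kcal/mol in electronic energy and -17.6 kcal/mol in free energy. One molecule ends as two, so vibration has turned into free motion: the entropy term alone comes to -13.0 kcal/mol; the rest of the correction, -2.5 kcal/mol, is zero-point energy and thermal enthalpy. Taking every class together, over 8,144 computed steps in which one molecule becomes two, none larger than 24 non-hydrogen atoms, the corrections centre on a median of -15.1 kcal/mol, with four in five between -17.1 kcal/mol and -13.3 kcal/mol; where no class is known, take 15.1 kcal/mol off the electronic reaction energy and keep a margin of 2.0 kcal/mol. The margin is too narrow for some kinds of splitting, though, which take off about 18 kcal/mol. In this class by itself 384 steps are counted: a median correction of -15.2 kcal/mol, with four in five from -15.6 kcal/mol to -14.8 kcal/mol; this step lies inside that range. The reaction energy in free energy of a further step of this class is estimated by its electronic reaction energy less 15.2 kcal/mol, the margin being 0.4 kcal/mol (how far that range reaches from its median); the two margins come from how far the corrections scatter; the error of the level itself is in neither. Here the rule by the count of molecules yields -17.2 kcal/mol and the calculation -17.6 kcal/mol: a gap of 0.4 kcal/mol, inside that rule's margin of 2.0 kcal/mol. With the class known, -2.1 kcal/mol less 15.2 kcal/mol comes to -17.3 kcal/mol, which leaves 0.3 kcal/mol to the computed -17.6 kcal/mol, inside the class's margin of 0.4 kcal/mol; of the two the class's rule lands nearer.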